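The bonds at stake, as drawn in `F[C:4]1=[CH:9][C@H:7]2CC[C@@H:3]1[C:5]2=[O:6]>>[O+:6]#[C-:5].F[C:4]1=[CH:3]CC[CH:7]=[CH:9]1`, are C7-C5 and C3-C5. As drawn, from left to right, this step is a cheletropic loss of carbon monoxide from a cyclic ketone to a diene. Both of those bonds have to break, and no bond forms between atoms that were apart. The starting material, `[O:6]=[C:5]1[C@H:3]2CC[C@@H:7]1[CH:9]=[C:4]2F`, is a bicyclic ketone. C3 and C7 are its two bridgeheads, and each is a ring carbon with one hydrogen and a drawn stereocentre. Three bridges join them: C5 alone, which carries the carbonyl oxygen O6; the alkene carbons C4 and C9; and two methylene carbons that have no label and stand outside the list of changing bonds. C5 is bonded to C3, C7 and O6 and to nothing else. On the alkene, C4 bears the fluorine and is bonded to C3, while C9 bears one hydrogen and is bonded to C7. As drawn, the bicycle holds one six-membered ring, made of C3, C4, C9, C7 and the two methylene carbons, and two five-membered rings that each contain C5.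

With C7-C5 and C3-C5 broken, C5 leaves with O6 as carbon monoxide, `[C-:5]#[O+:6]`, drawn with a triple bond between the two atoms, a formal positive charge on O6 and a formal negative charge on C5. The six-membered ring remains as the diene `F[C:4]1=[CH:3]CC[CH:7]=[CH:9]1`. C7-C9 rises to a double bond, C4-C3 rises to a double bond, and C9-C4 drops to a single bond. C3 and C7 now each carry one hydrogen and no drawn stereocentre, and the fluorine sits on C4, an inner carbon of the diene.

Barriers from the reactant at its lowest located minimum, in electronic energy, in the gas phase, on geometries optimised at B3LYP-D3(BJ)/def2-SVP. From B3LYP-D3(BJ)/def2-SVP to ωB97M-V/def2-TZVP this step's barrier goes from 32.8 kcal/mol to 36.2 kcal/mol: by +3.4 kcal/mol. Among the 378 steps of its class computed alike the median move is +2.5 kcal/mol; between +1.2 kcal/mol and +3.4 kcal/mol lie eight of ten: this step lies at the upper edge of that span. For a next step of this class computed alike: add the class's median to the barrier at B3LYP-D3(BJ)/def2-SVP and allow for 1.3 kcal/mol: so near the sum came to the barrier at ωB97M-V/def2-TZVP in eight of ten or more of these steps. For this step too the sum came within the allowance: 35.3 kcal/mol, 0.9 kcal/mol from its barrier at ωB97M-V/def2-TZVP.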